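The question is which bonds change in the step `CC(C)(C)O/[CH:1]=[CH:2]/[O:3][CH2:8][CH:6]=[CH2:7]>>CC(C)(C)O[C@H:1]([CH2:7][CH:6]=[CH2:8])[CH:2]=[O:3]`, what barrier this step has in each of two kinds of calculation on one set of geometries, and what is to be allowed for on a next step of its class.

As drawn, C1 carries a tert-butoxy group and one hydrogen, and C2 carries one hydrogen and O3. A double bond joins C1 and C2, with the two oxygens on opposite sides of it. O3 links C2 to C8, a methylene carbon. C8 is joined to C6, which carries one hydrogen and a double bond to C7, a terminal methylene. The reactant is thus an open-chain alkene with an ether oxygen on each of its two carbons, one oxygen bearing the tert-butyl group and the other an allyl chain.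

The step drawn here, read from left to right, is a Claisen-type [3,3]-sigmatropic rearrangement of an allyl vinyl or allyl aryl ether, sulfide or amine.

The atoms that join are the two ends of the chain C1, C2, O3, C8, C6, C7: C1-C7 forms. Inside that chain, O3-C8 breaks. C2-O3 rises to a double bond and C8-C6 rises to a double bond. C1-C2 drops to a single bond and C6-C7 drops to a single bond. At the saddle point the reacting atoms form a ring of six atoms, a chair. The tert-butoxy group stays on C1 throughout the step.

New in the product are an aldehyde group, made of C2 and O3, and an allyl chain on C1, which ends in C8 as a terminal methylene. C1 now bears four different groups and is a stereocentre as drawn.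

Counted from the reactant at its lowest located minimum: electronic energies, gas phase, geometries from B3LYP-D3(BJ)/def2-SVP throughout.

The barrier of this step: 30.0 kcal/mol at M06-2X/def2-TZVP; 29.0 kcal/mol at ωB97M-V/def2-TZVP; the move, -1.0 kcal/mol.

Of its class 2,091 steps are computed alike: for them that move has a median of -1.1 kcal/mol, and eight of ten lie between -1.6 kcal/mol and -0.2 kcal/mol: this step lies inside that span.

Add the class's median to a barrier at M06-2X/def2-TZVP: in eight of ten or more of these steps the sum lay within 0.9 kcal/mol of the barrier at ωB97M-V/def2-TZVP; on a next step of the class allow for as much.

This step's own sum, 28.9 kcal/mol, misses its barrier at ωB97M-V/def2-TZVP by 0.1 kcal/mol: within the allowance.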